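`O=c1o[cH:3][cH:1][cH:4][cH:7]1.CC(=O)N(C)[CH:9]=[CH2:8]`

C7-C8 and C3-C9 are the two bonds to be made in `O=c1o[cH:3][cH:1][cH:4][cH:7]1.CC(=O)N(C)[CH:9]=[CH2:8]>>CC(=O)N(C)[C@@H:9]1[C@@H:3]2OC(=O)[C@@H:7]([CH:4]=[CH:1]2)[CH2:8]1`. The step drawn here, read from left to right, is a Diels-Alder reaction of a 2-pyrone with an alkene.

What are the two molecules? The first, `O=c1[cH:7][cH:4][cH:1][cH:3]o1`, is a six-membered ring of five carbons and one oxygen. Its ring oxygen is bonded to C3 and to a carbonyl carbon, and that carbonyl carbon is bonded to C7. C3, C1, C4 and C7 form an unbroken chain of ring carbons. The second, `[CH2:8]=[CH:9]N(C)C(C)=O`, is an alkene with the double bond C8-C9.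

What sits at the reacting atoms? C3 bears the ring oxygen and one hydrogen, and C7 bears the carbonyl carbon and one hydrogen. C9 bears one hydrogen and a nitrogen that also holds a methyl group and an acetyl group. C8 is a methylene end.

Which other bonds change? Drawn with double bonds at C1-C3 and C7-C4, each of these drops to a single bond. C4-C1 rises to a double bond, and C8-C9 drops to a single bond. No bond breaks.

What is new in the product? A six-membered carbon ring runs through C3, C1, C4, C7, C8 and C9. C3 and C7 are now bridgeheads, joined by three bridges of two atoms each.

Electronic energies in the gas phase, barriers from the separated molecules; both levels on geometries from B3LYP-D3(BJ)/def2-SVP. 17.8 kcal/mol at B3LYP-D3(BJ)/def2-SVP, 22.0 kcal/mol at ωB97M-V/def2-TZVP: this step's barrier moves by +4.2 kcal/mol between the two. That move has a median of +4.7 kcal/mol in its class (180 steps computed alike) and runs from +3.9 kcal/mol to +6.2 kcal/mol in eight of ten: this step lies inside that span. The barrier at B3LYP-D3(BJ)/def2-SVP with the class's median added came within 1.5 kcal/mol of the barrier at ωB97M-V/def2-TZVP in eight of ten or more of these steps: allow for as much on a next step of the class. This step's own barriers, 17.8 kcal/mol at B3LYP-D3(BJ)/def2-SVP and 22.0 kcal/mol at ωB97M-V/def2-TZVP, differ by 4.2 kcal/mol; with the median added the sum reads 22.5 kcal/mol and misses by 0.5 kcal/mol: within the allowance. This step is one of the 180 steps counted.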